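`O=[N+]([O-])c1ccc([C:8]#[N+:2][O-:5])cc1.C[C:1]1=[CH:7]C1>>C[C@@:1]12C[C@@H:7]1[C:8](c1ccc([N+](=O)[O-])cc1)=[N:2][O:5]2`

`[CH:8]#[N+:2][O-:5].C[C:1]1=[CH:7]C1>>C[C@:1]12C[C@H:7]1[CH:8]=[N:2][O:5]2`

The two reactions shown share their class: either one, taken from left to right as drawn, is a 1,3-dipolar cycloaddition of a nitrile oxide to an alkene.

The 4-nitrophenyl member and the hydrogen member use the same alkene on the left-hand side: a three-membered carbon ring with the double bond C7-C1, a methyl group on C1 and a hydrogen on C7. Beside it stands the nitrile oxide, the chain C8, N2, O5, with a triple bond C8-N2, a positive charge on N2 and a negative charge on O5.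

The right-hand side of each reaction is one molecule. It has two bonds that the left-hand side lacks, the new single bonds C8-C7 and O5-C1. C7-C1 drops to a single bond, and C8-N2 is a double bond on this side. No bond is gone outright, but the formal charges on N2 and O5 are. C1, C7, C8, N2 and O5 make a five-membered ring, which shares C7-C1 with the three-membered ring.

The one group that changes from member to member stands on C8: a 4-nitrophenyl group in the 4-nitrophenyl member, a hydrogen atom in the hydrogen member. On both sides of each reaction it is directly on C8, an atom whose bonds change. The nitro group within the 4-nitrophenyl group stands further off, on the benzene ring carbon opposite the one bonded to C8.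

Reactants and products keep the structures optimised at B3LYP-D3(BJ)/def2-SVP, at whichever level their energy is computed; reaction energies are ranked with their signs, the more negative being the lower, and not ranked at 1.0 kcal/mol or less apart; only the level changes; the reaction energies stay electronic and in the gas phase; both reaction energies are defined alike: the difference between the separate, relaxed molecules of the two sides, with the left-hand side subtracted.

At B3LYP/def2-SVP the reaction energy of the 4-nitrophenyl member is -63.2 kcal/mol and that of the hydrogen member -63.2 kcal/mol; the two are the same to the tenth: too close to call.

Taken at B3LYP-D3(BJ)/def2-SVP, the reaction energy is -69.9 kcal/mol in the 4-nitrophenyl member's case and -67.8 kcal/mol in the hydrogen member's; the difference comes to 2.1 kcal/mol, and the lower value belongs to the 4-nitrophenyl member.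

Run the hydrogen member's reaction forwards and the 4-nitrophenyl member's backwards, on paper: the energy of that exchange is the hydrogen member's reaction energy less the 4-nitrophenyl member's.

The 4-nitrophenyl member's reaction energy shifts by -6.7 kcal/mol between B3LYP/def2-SVP and B3LYP-D3(BJ)/def2-SVP; the hydrogen member's shifts by -4.6 kcal/mol; the difference reads 0.0 kcal/mol at B3LYP/def2-SVP and +2.1 kcal/mol at B3LYP-D3(BJ)/def2-SVP and so changes by 2.1 kcal/mol.

In this class, where 935 pairs of 1,017 reactions are counted, the median shift of a reaction energy is 7.4 kcal/mol in size, the median change of a difference 0.6 kcal/mol; eight in ten differences change by 1.2 kcal/mol or less; ranking is possible at B3LYP/def2-SVP for 645 pairs: at B3LYP-D3(BJ)/def2-SVP the ranking comes out the same in 575, opposite in 8, too close to call in 62; this pair is one of the pairs counted for the class.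

Given a further pair from this class, take the difference at B3LYP-D3(BJ)/def2-SVP to be its value at B3LYP/def2-SVP: within 1.2 kcal/mol of that value eight times out of ten; of the 645 ranked pairs the ranking survives in 575; one reaction energy alone shifts by 7.4 kcal/mol in the median, at least double the 0.6 kcal/mol of a difference; the counts compare one setting with the other and give no verdict on either level.

The rule, applied to this pair, misses by 2.1 kcal/mol, outside the 1.2 kcal/mol allowed; no ranking can be given at B3LYP/def2-SVP; at B3LYP-D3(BJ)/def2-SVP the 4-nitrophenyl member is the lower.

How often such an estimate holds was counted on some computed cases of the class; for further cases it may hold less often.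

On the same geometries the more reliable ωB97M-V/def2-TZVP gives reaction energies of -76.9 kcal/mol for the 4-nitrophenyl member and -74.3 kcal/mol for the hydrogen member.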